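In `CC(C)C[CH2:2]/[CH:7]=[CH:4]\[CH:1]=[CH2:5]` the reacting atoms form an open chain of five carbons: C2, C7, C4, C1 and C5. C2 is a methylene carbon that carries the isobutyl group, the hydrogen H2 and a second hydrogen, and it is joined to C7. C7 and C4 each carry one hydrogen and share a cis double bond. C4 is joined by a single bond to C1, and C1 is doubly bonded to the terminal methylene carbon C5, which bears two hydrogens and no other group. The isobutyl group thus stands on the carbon that gives up H2, and the carbon at the far end of the chain receives it.

Moving H2 along the chain changes six bonds. H2-C5 forms and H2-C2 breaks. C2-C7 rises to a double bond, C7-C4 drops to a single bond, C4-C1 rises to a double bond and C1-C5 drops to a single bond. The isobutyl group stays on C2, and C5 ends as a methyl carbon.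

Two paths leave this one reactant, and both change the same bonds. They go by the names of their products: the EZ-alkenes path ends in `[CH3:5]/[CH:1]=[CH:4]\[CH:7]=[CH:2]\CC(C)C`, the ZZ-alkenes path in `[CH3:5]/[CH:1]=[CH:4]\[CH:7]=[CH:2]/CC(C)C`. The double bond at C4-C1 is cis in both products. They part at the double bond C2-C7, where the isobutyl group and C4 stand trans in the EZ-alkenes product and cis in the ZZ-alkenes product. Which of the two bonds to H2 has come further at each transition state, the one being lost at C2 or the one forming at C5? Does the arrangement at C2-C7 alter the height of the barrier, and by how much? How do the two transition states compare?

For the progress of the bonds to H2, the bond orders are of Wiberg's kind, in the IAO basis, at B3LYP-D3(BJ)/def2-SVP. Along the EZ-alkenes path, H2-C2 and H2-C5 are about equally far along at the EZ-alkenes transition state. The ZZ-alkenes path changes the same two bonds to H2, and at the ZZ-alkenes transition state, H2-C2 and H2-C5 are about equally far along.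

Now the heights of the two saddle points. Unless something else is named, an energy here is an electronic energy at ωB97M-V/def2-TZVP on geometries from B3LYP-D3(BJ)/def2-SVP in the gas phase, and a barrier is counted from the reactant at its lowest located minimum. Both paths leave the one reactant, and the calculation sets their transition states side by side: going from the EZ-alkenes path to the ZZ-alkenes path raises the barrier in electronic energy above the reactant at its lowest located minimum at ωB97M-V/def2-TZVP//B3LYP-D3(BJ)/def2-SVP in the gas phase by 1.8 kcal/mol, from 38.1 kcal/mol to 39.9 kcal/mol. On these barriers, the EZ-alkenes path is favoured over the ZZ-alkenes path, of the paths computed.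

Where does each transition state stand along its path? The transition state is central in both paths. And how far have the bonds to H2 moved in each? The two paths are about the same in the mean share of their change in bond order that the two forming and breaking bonds have made, the share of its change in bond order that H2-C5 has made, the share of its change in bond order that H2-C2 has made and the synchronicity, all at the transition state.

The products come next, with their different arrangements at C2-C7. The EZ-alkenes path has a reaction energy on the EZ-alkenes path of -3.4 kcal/mol in electronic energy between the separate, relaxed molecules of the two sides at ωB97M-V/def2-TZVP//B3LYP-D3(BJ)/def2-SVP in the gas phase. The ZZ-alkenes path has a reaction energy on the ZZ-alkenes path of -2.2 kcal/mol in electronic energy between the separate, relaxed molecules of the two sides at ωB97M-V/def2-TZVP//B3LYP-D3(BJ)/def2-SVP in the gas phase.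

A second pair of barriers comes from the method that supplied the geometries: the barrier in electronic energy above the reactant at its lowest located minimum at B3LYP-D3(BJ)/def2-SVP in the gas phase on the ZZ-alkenes path, 36.3 kcal/mol, is higher than that on the EZ-alkenes path, 34.4 kcal/mol.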